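`[CH:7]#[N+:3][CH2-:8].CC(=O)N(C)[C:6](C)=[CH2:1]>>CC(=O)N(C)[C@:6]1(C)[CH:7]=[N:3][CH2:8][CH2:1]1`

`[CH:7]#[N+:3][CH2-:8].C[C:6](C=O)=[CH2:1]>>C[C@@:6]1(C=O)[CH:7]=[N:3][CH2:8][CH2:1]1`

The two reactions shown share their class: either one, taken from left to right as drawn, is a 1,3-dipolar cycloaddition of a nitrile ylide to an alkene.

Both members start from the same nitrile ylide, a chain of three atoms: C7, which bears one hydrogen and is triply bonded to N3; N3, which carries the positive formal charge; and C8, a methylene carbon with the negative formal charge. Its partner on the left-hand side of each reaction is an alkene, in which the terminal methylene carbon C1 is doubly bonded to C6, and C6 also bears a methyl group. On the right-hand side of each reaction stands one molecule, with a five-membered ring of C6, C7, N3, C8 and C1. The right-hand side has two bonds that the left-hand side lacks: C7-C6 and C8-C1 form. The C6-C1 double bond drops to a single bond. The carbon-nitrogen triple bond stands as a double bond on the right-hand side, and the two formal charges are gone. The one group that is changed stands on C6: the acetyl(methyl)amino member has an acetyl(methyl)amino group there, attached through its nitrogen, and the formyl member has a formyl group, attached through its carbon. On the left-hand side this group sits on an alkene carbon, on the right-hand side on a ring carbon; on both sides it sits directly on an atom whose bonds change.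

Two reaction energies within 1.0 kcal/mol of each other are too close to call; otherwise the more negative one is named as the lower; neither the level nor the medium changes: each number is a reaction energy at B3LYP-D3(BJ)/def2-SVP in the gas phase; one definition serves both members: right-hand side less left-hand side, taken between the separate, relaxed molecules of the two sides; the four numbers rest on the structures optimised at B3LYP-D3(BJ)/def2-SVP, on which the harmonic frequencies are computed at the same level; in the free energies the temperature is 298.15 K and each molecule is an ideal gas at 1 atm; where two molecules become one, the free motion of two is traded for vibration in one, and the entropy so lost puts the reaction energy in free energy above the electronic one. The reaction energies in electronic energy are -64.3 kcal/mol (the acetyl(methyl)amino member) and -64.5 kcal/mol (the formyl member): too close to call, the difference being 0.2 kcal/mol. The acetyl(methyl)amino member's reaction energy in free energy amounts to -43.9 kcal/mol, the formyl member's to -45.9 kcal/mol, so that the formyl member lies 2.0 kcal/mol lower. The difference, the formyl member's reaction energy less the acetyl(methyl)amino member's, is itself a reaction energy: that of a formal exchange, the formyl member's reaction run forwards and the acetyl(methyl)amino member's run backwards. As the kind of energy changes, the acetyl(methyl)amino member's reaction energy shifts by +20.4 kcal/mol, the formyl member's by +18.6 kcal/mol; that takes the difference from -0.2 kcal/mol to -2.0 kcal/mol: a change of 1.8 kcal/mol. For this class the count runs over 149 pairs, which draw on 176 reactions: this change of the kind of energy shifts a reaction energy by 19.3 kcal/mol and the difference within a pair by 0.6 kcal/mol, median sizes; in eight pairs out of ten the difference changes by at most 1.0 kcal/mol; a lower member can be named in electronic energy in 115 pairs: in free energy the same member is lower in 103, the other in none, and the call is too close in 12; this pair was itself counted. On a further pair from this class, no correction is applied: the difference in electronic energy is taken over in free energy, and eight times out of ten that misses by 1.0 kcal/mol or less; the lower member stays the lower in 103 of 115 pairs that can be ranked; the 0.6 kcal/mol of a difference compares with 19.3 kcal/mol for a reaction energy on its own: at least double; the counts compare one setting with the other and give no verdict on the harmonic treatment. This pair's own difference changes by 1.8 kcal/mol between the two settings, outside the rule's 1.0 kcal/mol; no ranking can be given in electronic energy; in free energy the formyl member is the lower.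

How often such an estimate holds was counted on some computed cases of the class; for further cases it may hold less often.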